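`C[NH:1][CH:8](C)[CH2:6][N:9]=[CH2:3]`

Student: What does putting an amino group on C6 do to this reaction?

Tutor: Let us begin with the bonds that have to be made and broken. In `[CH2:3]=[N:9][CH2:6][CH:8](C)[NH:1]C`, the hydrogen member, C3-H1 forms, N1-H1 breaks and C8-C6 breaks. Alongside these, C8-N1 rises to a double bond, C6-N9 rises to a double bond and C3-N9 drops to a single bond. The reacting atoms form a ring of six atoms at the transition state. The molecule comes apart into two pieces: N1 and C8 end up in `C/C=N\C`, while C3, N9 and C6 end up in `C=NC`.

Now your change. The amino member, `[CH2:3]=[N:9][CH:6](N)[CH:8](C)[NH:1]C`, has an amino group in place of one hydrogen on C6, and everything else stays as it was. The group therefore sits directly on a reacting atom, one that gives up its bond to C8 and takes on a double bond to N9. That leaves us with some open questions. What happens to the barrier? How far has each bond come at the transition state? Where does the charge sit, and where does the step end?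

Take the barrier to begin with. For the energies here, unless something else is named, an energy here is an electronic energy at ωB97M-V/def2-TZVP on geometries from B3LYP-D3(BJ)/def2-SVP in the gas phase, and a barrier is counted from the minimum at the reactant end of the path. The calculation finds that going from the hydrogen member to the amino member lowers the barrier in electronic energy above the minimum at the reactant end of the path at ωB97M-V/def2-TZVP//B3LYP-D3(BJ)/def2-SVP in the gas phase by 5.8 kcal/mol, from 51.2 kcal/mol to 45.4 kcal/mol.

Next we look inside each transition state. For what follows, by bond order is meant the Wiberg bond order in the IAO basis, by charge the IAO charge, at B3LYP-D3(BJ)/def2-SVP. The group stands on C6. The bond to ask about now is C6-C8. The share of its change in bond order that C6-C8 has made at the transition state of the amino member, 77%, is larger than the share of its change in bond order that C8-C6 has made at the transition state of the hydrogen member, 71%. Then comes the hydrogen on its way across, starting from the bond it leaves. The share of its change in bond order that N1-H1 has made at the transition state of the hydrogen member, 46%, is larger than the share of its change in bond order that H1-N1 has made at the transition state of the amino member, 32%. At the receiving end, the share of its change in bond order that C3-H1 has made at the transition state of the amino member, 29%, is smaller than that at the transition state of the hydrogen member, 42%.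

How evenly do the bonds change within each member? At the transition state of the hydrogen member, N1-H1 and C3-H1 are about equally far along, and at the transition state of the hydrogen member, C8-C6 is further along than N1-H1. At the transition state of the amino member, H1-N1 and C3-H1 are about equally far along, and at the transition state of the amino member, C6-C8 is further along than H1-N1. As for the place on the path, the transition state is central in both members.

Where does each step end? As computed, the reaction energy in electronic energy between the minima at the two ends of the path at ωB97M-V/def2-TZVP//B3LYP-D3(BJ)/def2-SVP in the gas phase for the amino member, 3.8 kcal/mol, is lower than that for the hydrogen member, 16.3 kcal/mol.

Now the charges, with the two members side by side. Across three of the reacting atoms, the two members are about the same in the charge on H1, the charge on N1 and the charge on C8, all at the transition state. Two atoms remain to be looked at. At C6, the carbon that carries the varied group, the charge on C6 at the transition state of the hydrogen member, -0.19 e, is more negative than that at the transition state of the amino member, 0.04 e. At C3, the atom receiving H1, the charge on C3 at the transition state of the amino member, -0.33 e, is more negative than that at the transition state of the hydrogen member, -0.29 e.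

Does the charge on C3 go along with the barrier in this pair?

In this pair the lower barrier in electronic energy above the minimum at the reactant end of the path at ωB97M-V/def2-TZVP//B3LYP-D3(BJ)/def2-SVP in the gas phase goes with the more negative charge on C3 at the transition state.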